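Class, look at this step as drawn: `C(NCc1ccc(cc1)Cl)C[C@@H](COc1[c:2]([Cl:7])cc(c2c1nc(cc2)C)Cl)C.c1cc[n-:6]c1>>c1(ccc2c(c[c:2](c(OC[C@H](CCNCc3ccc(cc3)Cl)C)c2n1)-[n:6]1cccc1)Cl)C.[Cl-:7]`. What is the forecaster's first thought, seeing only these structures? The forecaster thought that the ring would be only moderately activated toward attack at C2.

The drawing shows an attack by an anion at a halogen-bearing aromatic carbon.

Read the drawing with me. N6 of the pyrrolide meets C2 of the substrate, and C2 bears Cl7. So C2-N6 forms and C2-Cl7 breaks, and you end up with chloride and a pyrrole ring on C2.

What supports the forecaster's thought? It reasoned that negative charge could spread through the ring onto the ring nitrogen. It argued that the second ring chlorine and the fused pyridine ring would help inductively. Against that, the forecaster reasoned that the ring lacked a strong acceptor group. The neighbouring alkoxy group was thought to donate electrons.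

And the nucleophile? The forecaster judged pyrrolide to be a fairly weak nucleophile, though it would be a naked anion here. Chloride was thought to be the more stable anion, and the forecaster expected that to give only limited help at the barrier. How high would all this make the climb? The forecaster inferred one firm figure from these points.

What about the two bonds? The forecaster pictured both partners bound to C2 at once in the transition state. It expected C2-N6 to be well formed there but longer than a normal single bond. It reasoned that a poorly activated ring would need chloride to leave alongside the attack. The forecaster expected C2-Cl7 to be clearly stretched for that reason.

Now you can turn to the calculation. The structures and energies were produced by OrbMol v2, a neural network potential. Counting starts at the partners' complex, in gas-phase electronic energy.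

How high is the climb? The calculation arrives at a barrier that comes to 19.8 kcal/mol. The blind guess of 24.0 kcal/mol for the barrier lies 4.2 kcal/mol over the calculated value. Across the whole step you get a reaction energy that comes to -30.2 kcal/mol between the two end minima, the products staying together as one complex. The barrier counts from one conformer and arrangement of the partners, and a lower one is not ruled out.

What do the two bonds look like at the transition state? Wiberg bond orders and charges were computed with GFN2-xTB. On that scale the saddle point carries C2-N6 with a bond order of 0.39 at the transition state and C2-Cl7 with a bond order of 0.91.

Next, the lengths, beginning with the bond that forms. In the product you find C2-N6 measuring 1.42 Å at the end of the path, while the saddle point has C2-N6 measuring 1.98 Å in the transition structure. The forecast of 1.82 Å for C2-N6 is 0.16 Å shorter than the calculated value.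

And the bond that breaks? The reactant shows C2-Cl7 measuring 1.73 Å at the reactant end of the path, and the saddle point shows C2-Cl7 of length 1.78 Å in the transition structure. The forecast of 2.10 Å for C2-Cl7 is 0.32 Å longer than the calculated value. The potential approximates ωB97M-V/def2-TZVPD. One shift fitted to DFT on like steps lowered the energy of the saddle point by three tenths of a kcal/mol.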